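I start with what is drawn. The reaction is `C/[N:6]=[N+:2](\C)[N-:3]c1c(F)c(F)c(F)c(F)c1F.Cl[C:9]#[CH:1]>>C[N:6]1[N:2](C)[N:3](c2c(F)c(F)c(F)c(F)c2F)[C:9](Cl)=[CH:1]1`. Its partner in the pair is `C/[N:6]=[N+:2](\C)[N-:3]C(=O)C(F)(F)F.Cl[C:9]#[CH:1]>>C[N:6]1[N:2](C)[N:3](C(=O)C(F)(F)F)[C:9](Cl)=[CH:1]1`. Both members use the same triple bond, `[CH:1]#[C:9]Cl`, with chlorine on C9 and hydrogen on C1. The nitrogen chain runs N6, N2, N3. N6 and N2 each carry a methyl group. N2 bears the formal plus charge and N3 the formal minus charge. The one difference sits on N3: a pentafluorophenyl group in one member, a trifluoroacetyl group in the other. Now the arrows. N6-C1 forms and N3-C9 forms. The product is a five-membered ring. The varied group stands directly on an atom that gains a bond.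

What should that group do? The forecaster reasoned that the trifluoroacetyl group would pull the lone pair of N3 onto its oxygen. It reasoned that this delocalization would be given up on the way to the transition state. It also thought that N3 would become a weaker nucleophile toward C9. The pentafluorophenyl group was thought to withdraw mostly by induction. The forecaster judged that its ring would twist away from N3 and that less stabilization would be lost. The forecaster expected the pentafluorophenyl member to have the lower barrier and guessed a size for the gap.

Unless something else is named, an energy here is an electronic energy at ωB97M-V/def2-TZVP on geometries from B3LYP-D3(BJ)/def2-SVP in the gas phase, and a barrier is counted from the separated molecules. The blind forecast that the pentafluorophenyl member would have the lower barrier does not hold: the barrier in electronic energy above the separated molecules at ωB97M-V/def2-TZVP//B3LYP-D3(BJ)/def2-SVP in the gas phase for the pentafluorophenyl member, 19.3 kcal/mol, is higher than that for the trifluoroacetyl member, 13.9 kcal/mol. On the size of the gap, the blind forecast of 3.0 kcal/mol for the gap by which the pentafluorophenyl member would lie below the other, both barriers taken in electronic energy above the separated molecules at ωB97M-V/def2-TZVP//B3LYP-D3(BJ)/def2-SVP in the gas phase, came out 8.4 kcal/mol too large.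

Now I set the two members side by side. In the calculation, the barrier in electronic energy above the separated molecules at ωB97M-V/def2-TZVP//B3LYP-D3(BJ)/def2-SVP in the gas phase of the pentafluorophenyl member lies 5.4 kcal/mol above that of the trifluoroacetyl member. The geometries carry barriers of their own: the barrier in electronic energy above the separated molecules at B3LYP-D3(BJ)/def2-SVP in the gas phase for the trifluoroacetyl member, 8.3 kcal/mol, is lower than that for the pentafluorophenyl member, 12.5 kcal/mol.

I turn to the transition states. In each, the reacting atoms form a ring of five atoms. The bond orders are of Wiberg's kind, in the IAO basis and the charges are IAO charges, at B3LYP-D3(BJ)/def2-SVP. The transition state is early in both members.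

I ask about the bond on the changed atom next. That bond is N3-C9. The two members are about the same in the share of its change in bond order that N3-C9 has made and the charge on N6, all at the transition state. Then the other new bond, N6-C1, at the opposite end of the chain. The share of its change in bond order that N6-C1 has made at the transition state of the pentafluorophenyl member, 39%, is larger than that at the transition state of the trifluoroacetyl member, 31%.

Where does the step end? In the closed ring, and the reaction energy in electronic energy between the separate, relaxed molecules of the two sides at ωB97M-V/def2-TZVP//B3LYP-D3(BJ)/def2-SVP in the gas phase for the trifluoroacetyl member, -63.2 kcal/mol, is lower than that for the pentafluorophenyl member, -58.0 kcal/mol.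

Back to the transition states, and to the atoms themselves. The changed atom comes first. The trifluoroacetyl member has N3 with a charge of -0.26 e at the transition state of the trifluoroacetyl member, and the pentafluorophenyl member has N3 with a charge of -0.24 e at the transition state of the pentafluorophenyl member. Next, the two carbons of the triple bond. At the hydrogen-bearing carbon, the charge on C1 at the transition state of the trifluoroacetyl member, -0.23 e, is more negative than that at the transition state of the pentafluorophenyl member, -0.20 e. At the chlorine-bearing carbon, the charge on C9 at the transition state of the pentafluorophenyl member, -0.15 e, is more negative than that at the transition state of the trifluoroacetyl member, -0.09 e.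

Does the charge on C9 go along with the barrier here?

In this pair the lower barrier in electronic energy above the separated molecules at ωB97M-V/def2-TZVP//B3LYP-D3(BJ)/def2-SVP in the gas phase goes with the less negative charge on C9 at the transition state.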